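`C[C:5](C)=[N+:4]=[N-:3].C/[CH:9]=[CH:2]/C>>C[C:5]1(C)[N:4]=[N:3][C@H:2](C)[C@H:9]1C`

`C[C:5](C)=[N+:4]=[N-:3].C/[CH:9]=[CH:2]/CO>>C[C:5]1(C)[N:4]=[N:3][C@@H:2](CO)[C@@H:9]1C`

Taken from left to right as drawn, the one reaction is a 1,3-dipolar cycloaddition of a diazo compound to an alkene and so is the other.

One group separates the two reactions: the methyl group on C2 of the methyl member is a hydroxymethyl group in the hydroxymethyl member. On the left-hand side of each reaction stand two molecules: a diazo compound, whose carbon C5 carries two methyl groups and is bonded to N4, with N3 at the end of the chain, and an alkene with its double bond between C9 and C2. On the right-hand side of each stands one molecule, a ring of five atoms: C5, N4, N3, C2 and C9. The right-hand side has two bonds that the left-hand side lacks: C5-C9 and N3-C2 are new. C5-N4 drops to a single bond, and C9-C2 drops to a single bond. The positive charge on N4 and the negative charge on N3 are gone. The changed group sits directly on C2 on both sides, and C2 is an atom whose bonds change: on the left-hand side it is an alkene carbon, on the right-hand side a ring carbon bonded to N3. In the hydroxymethyl member the oxygen is bonded to the group's carbon, and that carbon is bonded to C2.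

Reaction energies are ranked with their signs, the more negative being the lower, and not ranked at 1.0 kcal/mol or less apart; structures are not part of the comparison: reactants and products are the gas-phase ones in both media; only the medium changes; the reaction energies stay electronic and at B3LYP-D3(BJ)/def2-SVP; right-hand side less left-hand side, taken between the separate, relaxed molecules of the two sides: that is either member's reaction energy.

The reaction energies in the gas phase are -35.2 kcal/mol (the methyl member) and -37.7 kcal/mol (the hydroxymethyl member): the hydroxymethyl member is lower in reaction energy by 2.5 kcal/mol.

The methyl member has a reaction energy of -36.3 kcal/mol in a conductor-like polarizable continuum model of toluene, the hydroxymethyl member one of -38.1 kcal/mol, so that the hydroxymethyl member lies 1.8 kcal/mol lower.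

Run the hydroxymethyl member's reaction forwards and the methyl member's backwards, on paper: the energy of that exchange is the hydroxymethyl member's reaction energy less the methyl member's.

From the gas phase to the conductor-like model of toluene, -1.1 kcal/mol is the shift of the methyl member's reaction energy and -0.4 kcal/mol that of the hydroxymethyl member's; with its sign, the difference is -2.5 kcal/mol before and -1.8 kcal/mol after the change, 0.7 kcal/mol apart.

From 150 reactions of this class 132 pairs were formed and counted: by size, reaction energies shift by 0.9 kcal/mol in the median and differences change by 0.3 kcal/mol; eight in ten differences change by no more than 0.7 kcal/mol; ranking is possible in the gas phase for 92 pairs: in the conductor-like model of toluene the ranking comes out the same in 88, opposite in none, too close to call in 4; that count includes this pair.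

If a further pair from the class is to be judged, the difference in the gas phase is kept as the estimate in the conductor-like model of toluene, with 0.7 kcal/mol either way covering eight cases out of ten; the lower member stays the lower in 88 of 92 pairs that can be ranked; one reaction energy alone shifts by 0.9 kcal/mol in the median, at least double the 0.3 kcal/mol of a difference; the accuracy of the continuum model is not what these counts test.

In this pair the difference changes by 0.7 kcal/mol, within the rule's 0.7 kcal/mol; the ranking is the same both times: the hydroxymethyl member lies lower in the gas phase and in the conductor-like model of toluene.

How often such an estimate holds was counted on some computed cases of the class; for further cases it may hold less often.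

The gas-phase reaction energies are better taken from ωB97M-V/def2-TZVP, which on the same geometries gives -42.9 kcal/mol for the methyl member and -45.1 kcal/mol for the hydroxymethyl member.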